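What can be read off the drawn structures before any energy is asked for? The diene `Cl[C:4]([CH:3]=[CH2:8])=[CH2:9]` carries a chlorine atom on C4, an inner carbon of its four-carbon chain; C3 bears only hydrogen, and the two ends, C8 and C9, are methylene groups. The alkene `N#C/[CH:5]=[CH:1]/Cl` has a cyano group on C5 and a chlorine atom on C1, the two set trans across the double bond. In the product `N#C[C@H:5]1[CH2:9][C:4](Cl)=[CH:3][CH2:8][C@@H:1]1Cl` a cyclohexene ring is drawn, with the cyano group and one chlorine atom on neighbouring saturated carbons and the other chlorine atom on the ring's double bond.

Which bonds have to change to get there? C8-C1 forms and C9-C5 forms. C8-C3 drops to a single bond, C4-C9 drops to a single bond, and C1-C5 drops to a single bond, while C3-C4 rises to a double bond. At the saddle point the reacting atoms form a ring of six atoms, and its shape is endo. The saddle point and the minima on both sides were optimised at B3LYP-D3(BJ)/def2-SVP in the gas phase; every other level named below is a single point on those geometries.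

How high is the barrier, and from where is it counted? A sceptic wants the convention before the number: barriers are counted from the separated molecules; unless something else is named they are given in electronic energy, in the gas phase, at B3LYP-D3(BJ)/def2-SVP. With that settled, the geometry's own level yields a barrier of 15.2 kcal/mol in electronic energy above the separated molecules at B3LYP-D3(BJ)/def2-SVP in the gas phase.

What does a barrier mean if it belongs to one level only? The same question has to be put again at each of the others. The second calculation finds a barrier of 18.3 kcal/mol in electronic energy above the separated molecules at M06-2X/6-311+G(d,p)//B3LYP-D3(BJ)/def2-SVP in the gas phase. The third returns a barrier of 20.9 kcal/mol in electronic energy above the separated molecules at ωB97X-D/6-311+G(d,p)//B3LYP-D3(BJ)/def2-SVP in the gas phase.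

What about the energy of the whole reaction? For the geometry's own level the answer is a reaction energy of -48.1 kcal/mol in electronic energy between the separate, relaxed molecules of the two sides at B3LYP-D3(BJ)/def2-SVP in the gas phase. Next comes a reaction energy of -51.1 kcal/mol in electronic energy between the separate, relaxed molecules of the two sides at M06-2X/6-311+G(d,p)//B3LYP-D3(BJ)/def2-SVP in the gas phase. The remaining calculation has a reaction energy of -51.3 kcal/mol in electronic energy between the separate, relaxed molecules of the two sides at ωB97X-D/6-311+G(d,p)//B3LYP-D3(BJ)/def2-SVP in the gas phase.

How large is each shift in the barrier against the level of the geometry? Set against B3LYP-D3(BJ)/def2-SVP, M06-2X/6-311+G(d,p)//B3LYP-D3(BJ)/def2-SVP raises the barrier, counted from the separated molecules, by 3.1 kcal/mol, both in electronic energy in the gas phase. Set against B3LYP-D3(BJ)/def2-SVP, ωB97X-D/6-311+G(d,p)//B3LYP-D3(BJ)/def2-SVP raises the barrier, counted from the separated molecules, by 5.8 kcal/mol, both in electronic energy in the gas phase.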